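What lay before the forecaster was the drawn reaction `C[C-:3]=[N+:8]=[C:1](C)C.N[CH:6]=O>>C/[CH:3]=[N:8]/[C:1](C)(C)[C:6](N)=O`, the list of bonds that change, and the method to be used. What lay out of sight was every number: energies, lengths, bond orders, charges.

Who are the two molecules? In this text partner A is `C[C-:3]=[N+:8]=[C:1](C)C`, which bears C1, C3 and N8, and partner B is `N[CH:6]=O`, which bears H6 and C6. As drawn, C3 bears a formal negative charge and a methyl group, N8 bears the formal positive charge, and C1 bears two methyl groups. In the other molecule C6 is the carbonyl carbon, joined to an amino group, an oxygen and H6.

What has to happen can be read off the drawings. C6-H6 breaks. C3-H6 forms, and C1-C6 forms. The product is an imine whose nitrogen is joined to a carbon with four carbon or nitrogen neighbours, one of them the amide carbonyl carbon.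

How high did the forecaster think the climb would be? The forecaster reasoned that the ylide is a highly reactive species, yet it reasoned that breaking a strong formyl carbon-hydrogen bond still costs something. The forecaster thought the amino group makes the formyl hydrogen only moderately hydridic. The barrier was therefore expected to be neither trivial nor prohibitive.

What lengths did it picture at the saddle point? The forecaster expected the hydrogen to be already on its way to C3. The forecaster reasoned that carbon-carbon bonding matures later than hydrogen delivery, so the new carbon-carbon bond should still be long.

And the look of the transition state? The forecaster argued that the quenching of two charges and the appearance of two strong sigma bonds would pull the saddle point toward the reactant side. The forecaster concluded all the same that the transition state would be central.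

Now the geometry of the optimised saddle point. The transferring hydrogen is found between its two carbons, with C6-H6 measuring 1.31 Å at the transition state and C3-H6 measuring 1.50 Å. The forecast of 1.50 Å for C3-H6 was exactly right, which counts as a hit.

The carbon-carbon contact is the next question. The calculation finds C1-C6 measuring 2.29 Å. On this second distance, the forecast of 2.25 Å for C1-C6 was 0.04 Å too short, which counts as a hit. For scale, the path ends with C1-C6 measuring 1.55 Å at the product end of the path.

How high is the barrier? A convention comes in at this point: the level is ωB97M-V/def2-TZVP//B3LYP-D3(BJ)/def2-SVP in the gas phase and the energies are given in electronic energy, unless something else is named; a barrier is counted from the complex of the two partners. With two other functionals on the same structures, the computed values are a barrier in electronic energy above the complex of the two partners at B3LYP-D3(BJ)/def2-SVP in the gas phase that comes to 27.7 kcal/mol and a barrier in electronic energy above the complex of the two partners at M06-2X/def2-TZVP//B3LYP-D3(BJ)/def2-SVP in the gas phase that comes to 31.2 kcal/mol. The reference method yields a barrier in electronic energy above the complex of the two partners at ωB97M-V/def2-TZVP//B3LYP-D3(BJ)/def2-SVP in the gas phase that comes to 29.5 kcal/mol. As to the height, the blind forecast of 22.0 kcal/mol for the barrier in electronic energy above the complex of the two partners at ωB97M-V/def2-TZVP//B3LYP-D3(BJ)/def2-SVP in the gas phase was 7.5 kcal/mol too low. Beyond the saddle point the path leads to a reaction energy of -44.0 kcal/mol in electronic energy between the minima at the two ends of the path at ωB97M-V/def2-TZVP//B3LYP-D3(BJ)/def2-SVP in the gas phase.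

How far have the bonds come at the top? For what follows, bond orders are Wiberg bond orders in the IAO basis and charges are IAO charges, at B3LYP-D3(BJ)/def2-SVP. Bond by bond, C3-H6 stands at 40% of its change in bond order at the transition state, C6-H6 stands at 38% of its change in bond order, and C1-C6 stands at 31% of its change in bond order. For the hydrogen's two bonds, C3-H6 and C6-H6 are about equally far along at the transition state. In the mean, on average the three forming and breaking bonds stand at 37% of their change in bond order at the transition state. Concerning the place of the saddle point along the path, the blind forecast that the transition state would be central does not hold: this is an early transition state.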